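`C1CC1/[C:6]([CH3:5])=[CH:7]/[CH:2]=[O:8]`

At the reacting atoms, the drawing shows a cyclopropyl ring on the alkene carbon C6, next to the methyl carbon C5, and an aldehyde hydrogen on the carbonyl carbon C2: `C1CC1/[C:6]([CH3:5])=[CH:7]/[CH:2]=[O:8]>>C1CC1[C:6](=[CH2:5])/[CH:7]=[CH:2]\[OH:8]`. The step drawn here, read from left to right, is a [1,5] sigmatropic shift of hydrogen from a methyl group, cis to the carbonyl group, to the oxygen of an enone or enal, giving a dienol. The molecule on the left is an enal, in which C5 holds H5, C6 and C7 share the carbon-carbon double bond, and C2 and O8 share the carbonyl double bond. The molecule on the right is a dienol, with a hydroxyl group at O8 and a methylene end at C5. The new bond on the product side is H5-O8, and H5-C5 is lost. C5-C6 rises to a double bond, and C7-C2 rises to a double bond. C6-C7 drops to a single bond, and C2-O8 drops to a single bond. Across the new C7-C2 double bond, O8 and C6 are drawn cis to each other. The class is one in which one molecule becomes another; geometries, harmonic frequencies and energies are all computed at B3LYP-D3(BJ)/def2-SVP in the gas phase; a reaction energy here is the product side's energy less the reactant side's, taken between the reactant and the product, each at its lowest located minimum; 298.15 K, every species an ideal gas at 1 atm. For this step the calculation gives a reaction energy of 10.5 kcal/mol in electronic energy and of 12.6 kcal/mol in free energy: its correction is +2.1 kcal/mol. The number of molecules stays the same, so translation and nearly all rotation carry over: the entropy term alone comes to +1.6 kcal/mol; the rest of the correction, +0.5 kcal/mol, is zero-point energy and thermal enthalpy. Across all classes, over 14,077 computed steps in which one molecule becomes another (none larger than 26 non-hydrogen atoms), the median of the corrections is 0.0 kcal/mol and four in five fall between -1.7 kcal/mol and +2.8 kcal/mol; a step of an unknown class can go by its electronic reaction energy alone, give or take 2.8 kcal/mol. In this class by itself 153 steps are counted: a median correction of +1.3 kcal/mol, with four in five from +0.9 kcal/mol to +1.9 kcal/mol; this step's own correction lies over that range. On a further step of the class the estimate of the reaction energy in free energy is its electronic reaction energy plus 1.3 kcal/mol, give or take 0.6 kcal/mol (how far that range reaches from its median); what the margin covers is the correction's spread, not the error of a reaction energy. On this step the coarser rule adds nothing: 10.5 kcal/mol against 12.6 kcal/mol computed, 2.1 kcal/mol apart, inside the coarser rule's margin of 2.8 kcal/mol. The class's rule yields 10.5 kcal/mol plus 1.3 kcal/mol, that is 11.8 kcal/mol, and leaves 0.8 kcal/mol to the computed 12.6 kcal/mol: outside the class's margin of 0.6 kcal/mol; here the class's rule comes nearer.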